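Look at the reaction as drawn, `CCC[C-:6]([N+:5](C)=[CH2:7])[CH:4]=[C:8](C)[CH3:3]>>CCC/[C:6]([N:5](C)[CH3:7])=[CH:4]/[C:8](C)=[CH2:3]`, and start with the groups on the reacting atoms. On the left, C3 is one of two methyl groups on C8, and C7 is a methylene group on N5, which also bears a methyl group. The step drawn here, read from left to right, is a [1,6] shift of hydrogen from a methyl group, cis to the dipole on the far carbon of the vinyl group, to the methylene end of a vinyl azomethine ylide, giving an N-methyl-1-aminodiene.

What is the molecule on the left? It is the ylide, with a formal positive charge on N5 and a formal negative charge on the neighbouring C6, which bears a propyl chain. And the molecule on the right? It is the aminodiene, and you will find no formal charge on any of its atoms. Which bond is new on the product side? H3-C7 forms. Which one is gone? H3-C3 breaks, and H3 is one of the three hydrogens on C3 in the reactant. What happens among the heavy atoms? N5-C7 drops to a single bond. C4-C6 rises to a double bond. C8-C4 drops to a single bond. C3-C8 rises to a double bond. You can now name the two carbons that trade the hydrogen: C7 is a methyl carbon on N5 in the product, the second methyl group on that nitrogen, and C3 is the methylene end of the diene.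

Throughout this class one molecule becomes another; energies, geometries and harmonic frequencies alike come from B3LYP-D3(BJ)/def2-SVP, gas phase; each reaction energy is the difference between the reactant and the product, each at its lowest located minimum: what the product side has, less what the reactant side has. The correction of this step is +0.6 kcal/mol: its reaction energy is -20.7 kcal/mol in electronic energy and -20.1 kcal/mol with zero-point energy. Zero-point energy is what vibrations hold even at absolute zero, and the correction is its change from the reactant side to the product side; as many molecules leave as entered, and what changes is how stiff the vibrations are. Whatever the class, over 17,607 computed steps in which one molecule becomes another, the largest with 26 non-hydrogen atoms, 0.0 kcal/mol is the median correction, and from -0.9 kcal/mol to +1.9 kcal/mol lie four in five; for any such step of a class not counted here the rule by the count of molecules lets the electronic reaction energy stand as the estimate; margin 1.9 kcal/mol. In this class by itself 127 steps are counted: a median correction of +1.0 kcal/mol, with four in five from +0.6 kcal/mol to +1.6 kcal/mol; this step lies at the lower end of that range. On a further step of the class the estimate of the reaction energy with zero-point energy is its electronic reaction energy plus 1.0 kcal/mol, with a margin of 0.6 kcal/mol (how far that range reaches from its median: at least four in five of the counted steps stay within that margin); it is the correction's spread that the margin measures: how accurate the reaction energy is at this level is another matter; a class whose margin is over half of its median (0.6 kcal/mol on 1.0 kcal/mol) settles the correction's sign in four cases of five and leaves its size between +0.6 kcal/mol and +1.6 kcal/mol: the sign carries over, the amount does not. Worked on this step, the rule by the count of molecules keeps -20.7 kcal/mol; the calculation has -20.1 kcal/mol; the two lie 0.6 kcal/mol apart, inside the count's margin of 1.9 kcal/mol. The class's rule on this step: -20.7 kcal/mol plus 1.0 kcal/mol gives -19.7 kcal/mol, which lies 0.4 kcal/mol from the computed -20.1 kcal/mol, inside the class's margin of 0.6 kcal/mol; here the class's rule comes nearer.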